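Let us put the step on the board and read it slowly: `[CH2:4]=[N+:5]=[N-:8].N#CC[C:2]#[CH:7]>>N#CC[C:2]1=[CH:7][CH2:4][N:5]=[N:8]1`. We start with what sits on the atoms that react. On the diazo partner, C4 is a methylene end, carrying two hydrogens and bonded to N5. N5 stands in the middle with the formal positive charge, and N8 is the terminal nitrogen with the formal negative charge. On the alkyne, C7 carries one hydrogen. C2 carries a methylene group, and that methylene group carries the cyano group, so the cyano group sits one carbon away from C2.

As drawn, from left to right, this step is a 1,3-dipolar cycloaddition of a diazo compound to an alkyne.

Now let us read the right-hand side of the drawing. We see a five-membered ring made of C2, C7, C4, N5 and N8. C4 keeps its two hydrogens and now stands between C7 and N5. C7 keeps its hydrogen. The side chain with the cyano group stays on C2, outside the ring, and the formal charges are gone from the drawing. Two bonds form: C4-C7 closes on one side of the ring and N8-C2 closes on the other. In the drawing, C4-N5 drops to a single bond, and C7-C2 goes from triple to double.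

So let us walk along the path. For this walk, unless something else is named, an energy here is an electronic energy at B3LYP-D3(BJ)/def2-SVP in the gas phase and a barrier is counted from the complex of the two partners. Likewise, bond orders are Wiberg bond orders in the IAO basis. We keep our eyes on the pair C4 and C7 and on the pair N8 and C2. Once 25% of the stretch of the path in which the bonds change lies behind, the electronic energy at B3LYP-D3(BJ)/def2-SVP in the gas phase has come to 14.8 kcal/mol above the complex of the two partners; C4-C7 measures 2.29 Å (bond order 0.26), N8-C2 measures 2.41 Å (0.19).

Where does the transition state lie? The transition state is reached at 29% of the stretch of the path in which the bonds change.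

How high is the barrier? For this step the calculation has a barrier that comes to 15.0 kcal/mol in electronic energy above the complex of the two partners at B3LYP-D3(BJ)/def2-SVP in the gas phase. Right beside it we write a barrier that comes to 17.3 kcal/mol in electronic energy above the complex of the two partners at ωB97M-V/def2-TZVP//B3LYP-D3(BJ)/def2-SVP in the gas phase.

How far have the two forming bonds come at the transition state? The two forming bonds have made 25% of their change in bond order at the transition state, on average: by that measure (under 40% early, over 60% late) it is early; where it lies on the way, in per cent of the stretch, is another measure.

The path has a single stage.

Let us go on along the path and return to C4-C7 and N8-C2. Once 75% of the stretch of the path in which the bonds change lies behind, the electronic energy at B3LYP-D3(BJ)/def2-SVP in the gas phase has come to 22.3 kcal/mol below the complex of the two partners; C4-C7 measures 1.64 Å (bond order 0.93), N8-C2 measures 1.91 Å (0.74).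

The point at 75% of that stretch is not the path's end: its energy stands 32.4 kcal/mol above the minimum at the product end of the path. The step as a whole has a reaction energy that comes to -54.7 kcal/mol in electronic energy between the minima at the two ends of the path at B3LYP-D3(BJ)/def2-SVP in the gas phase.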